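`N#CC[C:1](CC#N)=[CH:5][CH2:7][N:4]=[N+:6]=[N-:8]`

Two cyanomethyl groups sit on C1, the alkene carbon at one end of the reacting chain, and the azide group sits on the methylene carbon C7 at the other end, in the reaction as drawn: `N#CC[C:1](CC#N)=[CH:5][CH2:7][N:4]=[N+:6]=[N-:8]>>N#CC[C:1](CC#N)([CH:5]=[CH2:7])[N:8]=[N+:6]=[N-:4]`. The step drawn here, read from left to right, is a [3,3]-sigmatropic shift of an allylic azide (Winstein rearrangement).

The molecule on the left has a double bond from C1 to C5, and C5 carries one hydrogen and a single bond to C7. C7 is joined to the azide through N4. The azide chain runs N4, N6, N8: N6 is the middle atom with the formal positive charge, and N8 is the outer end with the formal negative charge. The molecule on the right is an isomer of the first. C1 is now a saturated carbon, bonded to the azide through N8, and C5 and C7 make up a vinyl group with C7 as its terminal methylene. The new bond is N8-C1, and N4-C7 is gone. C5-C1 drops to a single bond and C7-C5 rises to a double bond. The azide is held by the atom that was its outer end, and N4 is the free end with the formal negative charge.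

All energies are electronic energies in the gas phase; a reaction energy is the difference between the reactant and the product, each at its lowest located minimum; the geometries come from B3LYP-D3(BJ)/def2-SVP and stay the same at both levels. From M06-2X/def2-TZVP to ωB97M-V/def2-TZVP this step's reaction energy goes from -1.5 kcal/mol to -1.6 kcal/mol, a shift of -0.1 kcal/mol. For this class (108 counted steps), shifts run from -1.0 kcal/mol to -0.1 kcal/mol in eight cases of ten, with a median of -0.7 kcal/mol; this step is among those counted and lies at the upper end of that span. For a further step in this class, the estimate of the reaction energy at ωB97M-V/def2-TZVP is the value at M06-2X/def2-TZVP less 0.7 kcal/mol, usually to within 0.6 kcal/mol, that span's farthest reach from its median; that margin is on the change of level alone. Applied to this step, the rule turns -1.5 kcal/mol into -2.2 kcal/mol (less 0.7 kcal/mol), where ωB97M-V/def2-TZVP gives -1.6 kcal/mol, a gap of 0.6 kcal/mol, inside the margin.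

How often such an estimate holds was counted on some computed cases of the class; for further cases it may hold less often.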